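Which bonds change in the step `CO[C:10]1=[C:5](C)[C@@:1]2(F)[C:4](=O)[O:3][C@@H:9]1[CH:7]=[CH:8]2>>O=[C:4]=[O:3].CO[c:10]1[cH:9][cH:7][cH:8][c:1](F)[c:5]1C`, and how high is its barrier? The reactant `CO[C:10]1=[C:5](C)[C@:1]2(F)[CH:8]=[CH:7][C@H:9]1[O:3][C:4]2=O` carries a fluorine atom on the bridgehead C1, a methyl group on the neighbouring C5 and a methoxy group on C10, and the other bridgehead, C9, bears one hydrogen. Three two-atom bridges join C1 and C9: the ester unit C4 and O3, with a carbonyl oxygen on C4; the double bond C5-C10; and the double bond C8-C7. The step drawn here, read from left to right, is a retro-Diels-Alder loss of carbon dioxide from the bicyclic adduct of a 2-pyrone and an alkyne. Two bonds break, C1-C4 and C9-O3, and these are the two links of the ester unit to the bridgeheads. O3-C4 rises to a double bond, and C4 and O3 leave as carbon dioxide, `O=C=O`. In the ring left behind, C1-C5, C1-C8, C7-C9 and C9-C10 gain double-bond character, and the drawn double bonds C5-C10 and C8-C7 give up theirs. The product `CO[c:10]1[cH:9][cH:7][cH:8][c:1](F)[c:5]1C` has a new benzene ring, with fluorine on C1 and hydrogen on C9. Gas phase, electronic energies, barriers from the reactant at its lowest located minimum; the geometries come from B3LYP-D3(BJ)/def2-SVP. At M06-2X/def2-TZVP this step's barrier is 19.0 kcal/mol, at ωB97M-V/def2-TZVP 18.7 kcal/mol: a move by -0.3 kcal/mol. In its class, 357 steps computed alike, the same change comes to -0.4 kcal/mol in the median and to between -0.7 kcal/mol and -0.1 kcal/mol in eight of ten: this step lies inside that span. Take the barrier at M06-2X/def2-TZVP of a next step computed alike and add the median of its class; the barrier at ωB97M-V/def2-TZVP should lie within 0.3 kcal/mol of that: in the class itself that held for eight of ten or more of the steps. On this step itself the barrier at M06-2X/def2-TZVP lies 0.3 kcal/mol from the one at ωB97M-V/def2-TZVP; the median added brings it to 18.6 kcal/mol, 0.1 kcal/mol away: within the allowance. This step does not belong to the 357 steps counted.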